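Two bonds have to be made in `COC(=O)[N:1]=[N+:2]=[N-:4].C[C:9](CO)=[CH2:3]>>COC(=O)[N:1]1[N:2]=[N:4][CH2:3][C@@:9]1(C)CO`: N1-C9 and N4-C3. What has to give way? Nothing breaks outright, but N1-N2 drops to a single bond and C9-C3 drops to a single bond. Look at what stands on those atoms: N1 carries the ester group, C9 carries a methyl group and a hydroxymethyl group, and C3 is a methylene end. N1 and N4 are the two ends of the azide, and C9 and C3 are the two carbons of the alkene, so a ring closes through N1, N2, N4, C3 and C9, five atoms as drawn in the product. The step drawn here, read from left to right, is a 1,3-dipolar cycloaddition of an azide to an alkene.

You now need a structure for the top of the path. The saddle point and the minima on both sides were optimised at B3LYP-D3(BJ)/def2-SVP, and every other level you meet today is a single point on those geometries. At the saddle point the reacting atoms form a ring of five atoms. How high does that saddle point lie? And what does a change of level do to the number, with the geometries held as they are? Both questions stay open until you see the energies. Here the level is B3LYP-D3(BJ)/def2-SVP in the gas phase, energies are told in electronic energy and a barrier is measured from the separated molecules, save where something else is named.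

Take the shifts, then. Two of the three single points share a basis set, so you read those two in turn. For the opening one, with B3LYP-D3(BJ)/def2-SVP as the reference, B3LYP/6-31G(d)//B3LYP-D3(BJ)/def2-SVP gives a barrier, counted from the separated molecules, that is 6.2 kcal/mol higher, in electronic energy in the gas phase. On that same basis set, with another functional, with B3LYP-D3(BJ)/def2-SVP as the reference, M06-2X/6-31G(d)//B3LYP-D3(BJ)/def2-SVP gives a barrier, counted from the separated molecules, that is 5.5 kcal/mol higher, in electronic energy in the gas phase. Now change functional and basis set in one move: with B3LYP-D3(BJ)/def2-SVP as the reference, ωB97X-D/def2-TZVP//B3LYP-D3(BJ)/def2-SVP gives a barrier, counted from the separated molecules, that is 11.1 kcal/mol higher, in electronic energy in the gas phase.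

And the barriers themselves? Go through them in the same order. The geometry's own level gives this saddle point a barrier that comes to 5.8 kcal/mol above the separated molecules, in electronic energy at B3LYP-D3(BJ)/def2-SVP in the gas phase. Next you have a barrier that comes to 12.0 kcal/mol above the separated molecules, in electronic energy at B3LYP/6-31G(d)//B3LYP-D3(BJ)/def2-SVP in the gas phase. Then comes a barrier that comes to 11.3 kcal/mol above the separated molecules, in electronic energy at M06-2X/6-31G(d)//B3LYP-D3(BJ)/def2-SVP in the gas phase. The last single point gives a barrier that comes to 16.9 kcal/mol above the separated molecules, in electronic energy at ωB97X-D/def2-TZVP//B3LYP-D3(BJ)/def2-SVP in the gas phase.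

What about the far end of the path, the product `COC(=O)N1N=NC[C@@]1(C)CO` set against `COC(=O)N=[N+]=[N-]` and `C=C(C)CO`? Start again from the geometry's own level, which gives a -35.7 kcal/mol reaction energy between the separate, relaxed molecules of the two sides, in electronic energy at B3LYP-D3(BJ)/def2-SVP in the gas phase. Next you have a -29.0 kcal/mol reaction energy between the separate, relaxed molecules of the two sides, in electronic energy at B3LYP/6-31G(d)//B3LYP-D3(BJ)/def2-SVP in the gas phase. Then comes a -41.9 kcal/mol reaction energy between the separate, relaxed molecules of the two sides, in electronic energy at M06-2X/6-31G(d)//B3LYP-D3(BJ)/def2-SVP in the gas phase. The last single point gives a -32.9 kcal/mol reaction energy between the separate, relaxed molecules of the two sides, in electronic energy at ωB97X-D/def2-TZVP//B3LYP-D3(BJ)/def2-SVP in the gas phase.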